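In the reaction as drawn, `C[O:8][C:5][CH2:6]c1cccc(F)c1>>C[O:8]/[CH:5]=[CH:6]/c1cccc(F)c1`, a methoxy group sits on C5 through O8, and the neighbouring carbon C6 carries a meta-fluorophenyl ring. As drawn, from left to right, this step is a 1,2-shift of hydrogen in a singlet carbene.

Start with the left-hand molecule, `C[O:8][C:5][CH2:6]c1cccc(F)c1`. C5 is the carbene carbon. It has two bonds as drawn, one to O8 and one to C6, and it carries no hydrogen. O8 has a methyl group as its other substituent. C6 is a methylene carbon: it holds two hydrogens, H6 among them, and is also bonded to C5 and to a carbon of the aryl ring. That ring is a benzene ring with fluorine at the meta position, counted from the ring carbon joined to C6. None of its atoms carries a label, and none of its bonds appears among those that change.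

The hydrogen to watch is H6. The H6-C6 bond breaks and the H6-C5 bond forms in the same step. C6-C5 rises to a double bond. O8 stays on C5, drawn with a single bond on both sides of the arrow. The heavy atoms keep their neighbours, and the two sides are isomers. No atom carries a formal charge on either side.

What is new in `C[O:8]/[CH:5]=[CH:6]/c1cccc(F)c1` is the double bond between C5 and C6. C5 now bears the former H6 and the methoxy group, C6 bears one hydrogen and the aryl ring, and the methoxy group and the ring are drawn trans across the double bond.

Counted from the reactant at its lowest located minimum; in this class one molecule passes through the saddle point; all at B3LYP-D3(BJ)/def2-SVP in the gas phase, the geometries and harmonic frequencies too. Added here is the change in zero-point energy, the energy that a molecule's vibrations keep even at absolute zero. The barrier goes from 18.4 kcal/mol in electronic energy to 16.6 kcal/mol with zero-point energy: by -1.8 kcal/mol. Over 117 counted reactions of the class: a median of -2.0 kcal/mol, -2.6 kcal/mol to -1.6 kcal/mol for four in five. What to try on a further reaction of the class: take off 2.0 kcal/mol, allow a margin of 0.6 kcal/mol; at least four cases in five stayed inside that. Here: 16.4 kcal/mol with the median correction, 16.6 kcal/mol by the calculation: 0.2 kcal/mol apart, inside the margin.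

How often such an estimate holds was counted on some computed cases of the class; for further cases it may hold less often.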